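`COC(=O)[C:9](/[CH:7]=[N:6]/C(OC)OC)=[N+:8]=[N-:5]`

Which bonds have to be made and broken, N6-N5 among them, in `COC(=O)[C:9](/[CH:7]=[N:6]/C(OC)OC)=[N+:8]=[N-:5]>>COC(=O)[c:9]1[cH:7][n:6](C(OC)OC)[n:5][n:8]1`?

As drawn, from left to right, this step is a ring closure of an alpha-diazoimine to a 1,2,3-triazole.

N6-N5 is the one new bond on the product side, and no bond breaks. It joins the terminal nitrogen of the diazo group to the imine nitrogen.

What stands on the left? An open chain. C9 carries the methyl ester group and the diazo group. In that group N8 is the nitrogen bound to C9 and has the formal positive charge, while N5 is the terminal atom and has the formal negative charge. C9 is also bonded to C7, a carbon with one hydrogen, and C7 is double-bonded to N6. N6 carries the dimethoxymethyl group, a carbon with one hydrogen and two methoxy groups.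

What stands on the right? A ring of five atoms with no formal charge, running C9, C7, N6, N5, N8, with its three nitrogens in a row.

What becomes of the bonds along the carbon end of that ring? N6-C7 drops to a single bond. C7-C9 rises to a double bond, and N8-C9 drops to a single bond.

The energies are electronic, in the gas phase; the geometries come from B3LYP-D3(BJ)/def2-SVP and stay the same at both levels; by reaction energy is meant the difference between the reactant and the product, each at its lowest located minimum.

At B3LYP-D3(BJ)/def2-SVP this step's reaction energy is -14.6 kcal/mol; at ωB97M-V/def2-TZVP it is -19.0 kcal/mol: the reaction energy shifts by -4.4 kcal/mol.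

Among the 92 steps counted for this class, the shift has its median at -4.5 kcal/mol; -5.7 kcal/mol to -3.9 kcal/mol holds eight of ten; this step is among those counted and lies inside that span.

For a further step in this class, the reaction energy at ωB97M-V/def2-TZVP is estimated as the one at B3LYP-D3(BJ)/def2-SVP less 4.5 kcal/mol, allowing 1.2 kcal/mol, as far as that span reaches from the median; that margin is on the change of level alone.

For this step the rule yields -14.6 kcal/mol less 4.5 kcal/mol, that is -19.1 kcal/mol, against -19.0 kcal/mol at ωB97M-V/def2-TZVP, a gap of 0.1 kcal/mol, inside the margin.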